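`CC(C)(C)[C:9]([S:2][CH2:8][CH:5]=[CH2:6])=[CH2:1]>>CC(C)(C)[C:9](=[S:2])[CH2:1][CH2:6][CH:5]=[CH2:8]` is the tert-butyl member, and `OC[C:9]([S:2][CH2:8][CH:5]=[CH2:6])=[CH2:1]>>OC[C:9](=[S:2])[CH2:1][CH2:6][CH:5]=[CH2:8]` is the hydroxymethyl member. As drawn, from left to right, either reaction is a Claisen-type [3,3]-sigmatropic rearrangement of an allyl vinyl or allyl aryl ether, sulfide or amine.

Both members share one chain of six reacting atoms: C1, C9, S2, C8, C5 and C6. Each reactant is an allyl vinyl sulfide, in which the sulfur atom S2 links a vinyl unit, with its double bond C1-C9, to an allyl unit. In the allyl unit, the methylene carbon C8 is joined to C5, which is double-bonded to the methylene end C6. In both reactions, C1-C6 forms between the two ends of the chain and S2-C8 breaks in the same step. C9-S2 rises to a double bond and C1-C9 drops to a single bond; C8-C5 rises to a double bond and C5-C6 drops to a single bond. The one group that is changed sits on C9, the carbon bonded to both S2 and C1. C9 is an end of neither C1-C6 nor S2-C8, and it stands next to an atom of each. In the tert-butyl member, C9 bears a quaternary carbon with three methyl groups; in the hydroxymethyl member, it bears a methylene carbon with a hydroxyl group. Each product is a thioketone: C9 is double-bonded to S2 and keeps its group, and C1 is joined through C6 to C5, which is double-bonded to the methylene end C8.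

All barriers here are electronic energies in the gas phase; the two barriers have the same kind of zero: the reactant at its lowest located minimum; one set of geometries, from B3LYP-D3(BJ)/def2-SVP, serves both levels; at 1.0 kcal/mol or less a gap counts as too close to call. At B3LYP-D3(BJ)/def2-SVP, the tert-butyl member has a barrier of 18.9 kcal/mol and the hydroxymethyl member one of 16.3 kcal/mol; between the two lies a gap of 2.6 kcal/mol, the hydroxymethyl member being the lower. The tert-butyl member's barrier stands at 25.9 kcal/mol and the hydroxymethyl member's at 23.3 kcal/mol at ωB97M-V/def2-TZVP; between the two lies a gap of 2.6 kcal/mol, the hydroxymethyl member being the lower. The change from B3LYP-D3(BJ)/def2-SVP to ωB97M-V/def2-TZVP moves the tert-butyl member's barrier by +7.0 kcal/mol and the hydroxymethyl member's by +7.0 kcal/mol; the gap, the hydroxymethyl member's barrier less the tert-butyl member's, stays at -2.6 kcal/mol: unchanged to the tenth. Among 1,459 counted pairs that 1,490 reactions of the class form, a barrier's move has a median size of 6.2 kcal/mol, a gap's move one of 0.5 kcal/mol, and eight of ten gaps move by no more than 1.1 kcal/mol; where the gap is called at B3LYP-D3(BJ)/def2-SVP, in 841 pairs, the order holds at ωB97M-V/def2-TZVP in 701, turns in 2 and is too close to call in 138; this pair is one of those counted. Should a further pair of this class come up, take the gap at B3LYP-D3(BJ)/def2-SVP as the estimate of the gap at ωB97M-V/def2-TZVP, usually to within 1.1 kcal/mol; against a gap's 0.5 kcal/mol, a barrier's own median move is 6.2 kcal/mol: twice as much or more; how true either level is lies outside these numbers. This pair's own move of the gap, 0.0 kcal/mol, lies within the 1.1 kcal/mol that covers eight cases of ten; the pair's order holds: the hydroxymethyl member has the lower barrier at B3LYP-D3(BJ)/def2-SVP and at ωB97M-V/def2-TZVP.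

How often such an estimate holds was counted on some computed cases of the class; for further cases it may hold less often.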